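`C/[N:9]=[C:4](\c1ccoc1)[O:6][c:7]1ccccc1`

C7-N9 has to be made and C7-O6 has to be broken in `C/[N:9]=[C:4](\c1ccoc1)[O:6][c:7]1ccccc1>>C[N:9]([C:4](c1ccoc1)=[O:6])[c:7]1ccccc1`. The step drawn here, read from left to right, is a Chapman rearrangement.

What is the reactant? Its carbon C4 has three partners: N9 through a double bond, O6 through a single bond, and a furan ring. That ring has five atoms, one of them oxygen, and the ring carbon bound to C4 is separated from the ring oxygen by one further ring carbon. O6 links C4 to C7, a carbon of a phenyl group. N9 bears a methyl group besides its double bond to C4.

What is the product? It is an amide with N9 as its nitrogen. N9 has three single bonds, to the methyl carbon, to C4 and to C7. O6 is the carbonyl oxygen on C4, and C7 is bound to no oxygen.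

Which atom changes partner? C7 passes from O6 to N9: C7-O6 breaks and C7-N9 forms in the same step. O6-C4 rises to a double bond, and C4-N9 drops to a single bond.

How far apart are the two atoms of the new bond in the reactant? C7 and N9 stand at the ends of the chain through O6 and C4, three bonds apart, so the new bond joins two atoms of one molecule and no second molecule enters the equation. Both structures are neutral, with no formal charge on any atom, and they are isomers.

No structure was relaxed in a solvent model: each such model acts on the gas-phase geometries as they are; one level serves throughout, B3LYP-D3(BJ)/def2-SVP, and the energies are electronic; a barrier is counted from the reactant at its lowest located minimum. This step's barrier stands at 40.2 kcal/mol in the gas phase and at 38.5 kcal/mol in a conductor-like polarizable continuum model of acetonitrile; that makes a shift of -1.7 kcal/mol. Among the steps counted for the class, 151 in all, the barrier shifts by a median of -2.1 kcal/mol, in eight of ten steps by -3.5 kcal/mol to -1.1 kcal/mol; this step belongs to those counted and lies within that span. With a further step of the class in view, the class's rule gives that step's barrier in the conductor-like model of acetonitrile as the one in the gas phase less 2.1 kcal/mol; the margin on that is 1.4 kcal/mol, the span's greatest distance from the median; the margin takes up the spread of the shift: how near a continuum model comes to a real solvent is another matter; at 1.4 kcal/mol the margin is over half of the median's 2.1 kcal/mol: the rule says which way the barrier shifts rather than how far. This step's barrier by the rule is 40.2 kcal/mol less 2.1 kcal/mol, which is 38.1 kcal/mol; in the conductor-like model of acetonitrile the calculation finds 38.5 kcal/mol, and that leaves 0.4 kcal/mol, inside the margin; had nothing been taken off, 1.7 kcal/mol would lie between the two.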